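Let us start with what we can read off the board. Our starting structure is `O=C1C=C(C(F)(F)F)[C@H]1c1ccco1`, a cyclobutenone, so we are looking at a four-membered ring with a ketone in it. With the labels on, it is `O=[C:7]1[CH:9]=[C:8](C(F)(F)F)[C@H:5]1c1ccco1`. C7 is the carbonyl carbon. Its neighbours in the ring are C9, which carries one hydrogen, and C5. C9 is doubly bonded to C8, and C8 bears the trifluoromethyl group. C5 is the saturated corner of the ring: it bears a hydrogen and a furyl ring, and it is the one stereocentre of the molecule.

Now the change itself. C7-C5 breaks and the ring opens. C7-C9 rises to a double bond, C8-C5 rises to a double bond, and C9-C8 drops to a single bond. What we get is a ketene joined to an alkene, and we can draw that alkene in two ways. The Z-alkene path ends at `O=[C:7]=[CH:9]/[C:8](=[CH:5]/c1ccco1)C(F)(F)F`, and the E-alkene path ends at `O=[C:7]=[CH:9]/[C:8](=[CH:5]\c1ccco1)C(F)(F)F`. Both paths share one starting structure and the same list of changing bonds. They go by the name of the alkene they end in, and the two products differ only in the arrangement about C8-C5.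

What would one expect from the structures alone? The forecaster reasoned that the two paths would differ in which way the groups on C5 turn as the ring opens. The forecaster judged that the furyl group would turn outward on the Z-alkene path and inward on the E-alkene path. The forecaster pictured the furyl group as a flat donor with a filled pi system. It reasoned that inward turning would bring that pi system against the carbonyl carbon C7, and that this overlap would be repulsive. A furyl ring was also thought to be much larger than hydrogen, and inward turning would press it against C7. The forecaster judged that the trifluoromethyl group on C8 would act as a spectator in the bond cleavage. It reasoned that the in-plane acceptor orbital of the ketene would offset part of the electronic preference, and that this would shrink the gap between the paths. The forecaster expected that the Z-alkene path would have the lower barrier.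

Unless something else is named, an energy here is an electronic energy at ωB97M-V/def2-TZVP on geometries from B3LYP-D3(BJ)/def2-SVP in the gas phase, and a barrier is counted from the minimum at the reactant end of the path. The blind forecast that the Z-alkene path would have the lower barrier holds: the barrier in electronic energy above the minimum at the reactant end of the path at ωB97M-V/def2-TZVP//B3LYP-D3(BJ)/def2-SVP in the gas phase on the E-alkene path, 28.8 kcal/mol, is higher than that on the Z-alkene path, 24.0 kcal/mol. As for the size of the separation, the blind forecast of 3.0 kcal/mol for the gap by which the Z-alkene path would lie below the other, both barriers taken in electronic energy above the minimum at the reactant end of the path at ωB97M-V/def2-TZVP//B3LYP-D3(BJ)/def2-SVP in the gas phase, came out 1.8 kcal/mol too small, which counts as a hit. The Z-alkene path is favoured over the E-alkene path, of the paths computed: the barrier in electronic energy above the minimum at the reactant end of the path at ωB97M-V/def2-TZVP//B3LYP-D3(BJ)/def2-SVP in the gas phase of the E-alkene path lies 4.8 kcal/mol above that of the Z-alkene path.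

What do the two saddle points look like? The charges are IAO charges and the bond orders are of Wiberg's kind, in the IAO basis, at B3LYP-D3(BJ)/def2-SVP. The transition state is central in both paths. The two paths are about the same in the share of its change in bond order that C7-C5 has made and the charge on C5, all at the transition state. We can put the carbonyl carbon beside that: the calculation has a charge of 0.39 e on C7 at the Z-alkene transition state and a charge of 0.41 e on C7 at the E-alkene transition state.

Now we turn to where the two paths end. The reaction energy in electronic energy between the minima at the two ends of the path at ωB97M-V/def2-TZVP//B3LYP-D3(BJ)/def2-SVP in the gas phase on the E-alkene path, -7.7 kcal/mol, is lower than that on the Z-alkene path, -2.4 kcal/mol. The calculation also carries an 18.9 kcal/mol barrier in electronic energy above the minimum at the reactant end of the path at B3LYP-D3(BJ)/def2-SVP in the gas phase on the Z-alkene path, next to a 24.6 kcal/mol barrier in electronic energy above the minimum at the reactant end of the path at B3LYP-D3(BJ)/def2-SVP in the gas phase on the E-alkene path.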